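`C1CC12[CH:2]=[CH:9][CH:8]=[CH:7]2.Fc1cc(F)cc([CH:3]=[O:4])c1`

I start with what is drawn. C2 and C7 are the two ends of a five-membered carbon ring with two double bonds. The ring carbon between them carries a spiro cyclopropane. C3 is an aldehyde carbon, and it carries a phenyl ring with fluorines at both meta positions. O4 is the carbonyl oxygen on C3. The reaction as drawn is `C1CC12[CH:2]=[CH:9][CH:8]=[CH:7]2.Fc1cc(F)cc([CH:3]=[O:4])c1>>Fc1cc(F)cc([C@@H:3]2[C@@H:2]3C4(CC4)[C@@H:7]([CH:8]=[CH:9]3)[O:4]2)c1`. As drawn, from left to right, this step is a hetero-Diels-Alder reaction of a diene with a heterodienophile.

I read off the bonds. C2-C3 forms and C7-O4 forms. C3-O4, C2-C9 and C7-C8 drop to single bonds, and C8-C9 rises to a double bond.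

How high is the climb? The forecaster reasoned that an unactivated carbonyl group would be a poor partner for a simple diene. It thought the two fluorines would help only a little. It reasoned that a diene locked in its ring would keep the barrier from getting very high.

And where should the step end? The forecaster reasoned that swapping two pi bonds for two sigma bonds would pay. It thought the strong carbonyl pi bond and the lost conjugation with the aryl ring would reduce that gain. It expected the bicyclic ether to cost something further, and it still expected a net release of electronic energy.

Now I need a number. The level is ωB97M-V/def2-TZVP//B3LYP-D3(BJ)/def2-SVP in the gas phase, the energies are given in electronic energy and a barrier is counted from the separated molecules, unless something else is named. The transition state computed for this step is the exo one; the endo one lies lower in energy. The calculation gives a barrier that comes to 22.0 kcal/mol in electronic energy above the separated molecules at ωB97M-V/def2-TZVP//B3LYP-D3(BJ)/def2-SVP in the gas phase. The blind forecast of 23.0 kcal/mol for the barrier in electronic energy above the separated molecules at ωB97M-V/def2-TZVP//B3LYP-D3(BJ)/def2-SVP in the gas phase was 1.0 kcal/mol too high, which counts as a hit.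

I change the kind of energy, one move at a time. With zero-point energy I have a barrier that comes to 23.5 kcal/mol in electronic energy with zero-point energy above the separated molecules at ωB97M-V/def2-TZVP//B3LYP-D3(BJ)/def2-SVP in the gas phase. Enthalpy comes next, with a barrier that comes to 22.8 kcal/mol in enthalpy above the separated molecules at ωB97M-V/def2-TZVP//B3LYP-D3(BJ)/def2-SVP in the gas phase. Then free energy: the harmonic treatment yields a barrier that comes to 36.7 kcal/mol in free energy (harmonic, 1 atm) above the separated molecules at ωB97M-V/def2-TZVP//B3LYP-D3(BJ)/def2-SVP in the gas phase.

The low modes need a word. In the treatment after Grimme, each vibration's entropy lies between that of a harmonic oscillator and that of a free rotor, the softer vibrations sitting closer to the rotor, while zero-point energy and enthalpy stay harmonic. That treatment yields a barrier that comes to 37.5 kcal/mol in free energy (low modes after Grimme, 1 atm) above the separated molecules at ωB97M-V/def2-TZVP//B3LYP-D3(BJ)/def2-SVP in the gas phase.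

The standard state is my next move. The harmonic route now has a barrier that comes to 34.8 kcal/mol in free energy (harmonic, 1 M) above the separated molecules at ωB97M-V/def2-TZVP//B3LYP-D3(BJ)/def2-SVP in the gas phase.

Now I freeze the geometries and swap the method. Keeping the structures of the saddle point and of the minima on both sides as B3LYP-D3(BJ)/def2-SVP gave them, the barrier in electronic energy above the separated molecules in the gas phase is 19.4 kcal/mol at B3LYP-D3(BJ)/def2-SVP, 18.7 kcal/mol at B3LYP-D3(BJ)/6-31G(d), 20.2 kcal/mol at M06-2X/6-31G(d), 23.6 kcal/mol at M06-2X/def2-TZVP and 22.0 kcal/mol at ωB97M-V/def2-TZVP.

Last I swap the medium. At B3LYP-D3(BJ)/def2-SVP, in electronic energy, the SMD (solvation model based on density) continuum model of toluene in place of the gas phase raises the barrier, counted from the separated molecules, by 1.8 kcal/mol.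

Where does the step lead? I find a reaction energy that comes to -7.3 kcal/mol in electronic energy between the separate, relaxed molecules of the two sides at ωB97M-V/def2-TZVP//B3LYP-D3(BJ)/def2-SVP in the gas phase. The blind forecast of -9.0 kcal/mol for the reaction energy in electronic energy between the separate, relaxed molecules of the two sides at ωB97M-V/def2-TZVP//B3LYP-D3(BJ)/def2-SVP in the gas phase was 1.7 kcal/mol too low, which counts as a hit. The path itself has a reaction energy that comes to -1.2 kcal/mol in electronic energy between the minima at the two ends of the path at ωB97M-V/def2-TZVP//B3LYP-D3(BJ)/def2-SVP in the gas phase.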